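Reading from the left, the drawing sets a carboxyl group and an amino group on one carbon and a hydroxyl group on the carbon next to it: `C[C:5](N)([C:7](=O)O)[C:6](C)(C)[OH:2]>>C[C:5](N)([OH:2])[C:6](C)(C)[C:7](=O)O`. In this step a carbon-carbon bond forms, a carbon-oxygen bond forms, a carbon-carbon bond breaks and a carbon-oxygen bond breaks; the steps of its class, steps that start from one molecule, taken from two public data sets and computed anew, all share this pattern of bonds between the same elements. In the steps of one class the same bonds change and the same ones share an atom; the members have at most 10 non-hydrogen atoms. The reactant is an amino acid whose carbon C5 carries four neighbours: a methyl group, the amino group, the carboxyl carbon C7 and C6. C7 bears a doubly bonded oxygen and a hydroxyl group of its own, the free acid as drawn, and the amino group is neutral as drawn. C6 carries two methyl groups and the hydroxyl group whose oxygen is O2, a tertiary alcohol as drawn. Two bonds break in this step. C5-C7 breaks, which parts the carboxyl group from C5, and C6-O2 breaks, which parts the hydroxyl group from C6. Two bonds form in the same step: C6-C7 forms and C5-O2 forms. At the saddle point the reacting atoms C5, C6, C7 and O2 form a ring of four atoms. The product is new in these two bonds: C5 now bears the amino group and the hydroxyl group on one carbon, beside its methyl group, and C6 now bears the carboxyl group beside its two methyl groups. One level throughout, B3LYP-D3(BJ)/def2-SVP, geometries and harmonic frequencies included; 298.15 K, an ideal gas at 1 atm; in this class one molecule passes through the saddle point; each barrier is taken from the minimum at the reactant end of the path. Three terms lead from the electronic barrier to the free energy of activation: zero-point energy, thermal enthalpy, and minus the temperature times the entropy, each as a change. For this step the calculation gives 90.7 kcal/mol in electronic energy and 84.0 kcal/mol in free energy: its correction is -6.7 kcal/mol. Among 92 steps of this class the correction runs from -6.5 kcal/mol to -2.4 kcal/mol in four cases of five, with -4.9 kcal/mol as its median; the step told here lies under that range. On a further step of the class take 4.9 kcal/mol off the electronic barrier and keep a margin of 2.5 kcal/mol: that held in at least four of five counted steps. 90.7 kcal/mol less 4.9 kcal/mol leaves 85.8 kcal/mol; computed: 84.0 kcal/mol; the gap, 1.8 kcal/mol, lies inside the margin; the margin is the longer of that range's two sides from the median, so a step beyond the end nearer the median can still lie inside it.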